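`C=C/C=C/[c:7]1o[cH:2][cH:6][cH:1]1.C=C[CH:3]=[O:5]`

Question: which bonds change in this step between a furan and an unsaturated aldehyde, how is its barrier corrected, and what margin applies to a further step of its class?

The ring of atoms in which the bonds change has six members at the saddle point, C2, C6, C1, C7, O5 and C3, and its shape is exo, in this reaction: `C=C/C=C/[c:7]1o[cH:2][cH:6][cH:1]1.C=C[CH:3]=[O:5]>>C=C/C=C/[C@@:7]12O[C@@H:2]([CH:6]=[CH:1]1)[C@H:3](C=C)[O:5]2`.

As drawn, from left to right, this step is a hetero-Diels-Alder reaction of a diene with a heterodienophile.

The first reactant, `C=C/C=C/[c:7]1[cH:1][cH:6][cH:2]o1`, is a furan, and its diene runs through C7, C1, C6 and C2. C7 is a ring carbon bonded to the furan oxygen, and it carries a butadienyl group. C2, bonded to the same oxygen on the opposite side, carries a hydrogen. The second reactant, `C=C[CH:3]=[O:5]`, is acrolein: its aldehyde carbon C3 carries a hydrogen and a vinyl group and is doubly bonded to O5.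

Two bonds form: C2-C3 closes between the furan and the aldehyde carbon, and C7-O5 closes between the furan and the aldehyde oxygen. C3-O5 drops to a single bond. C2-C6 and C1-C7 each drop to a single bond, and C6-C1 rises to a double bond.

The product, `C=C/C=C/[C@:7]12[CH:1]=[CH:6][C@H:2](O1)[C@H:3](C=C)[O:5]2`, is a bridged bicycle with C7 and C2 as its bridgeheads. C7 now bears two oxygens, and C3 bears O5 and C2 beside its hydrogen and vinyl group.

B3LYP-D3(BJ)/def2-SVP for energies, geometries and harmonic frequencies alike, ideal gases at 298.15 K and 1 atm each; in this class two molecules meet at the saddle point, and barriers count from the separated molecules. A free energy of activation holds more than the electronic barrier: the changes in zero-point energy and thermal enthalpy, and the entropy change times minus the temperature. This step's barrier: 28.0 kcal/mol in electronic energy, 42.2 kcal/mol in free energy; the correction is +14.2 kcal/mol. Two molecules become one unit at the saddle point, so free motion turns into vibration: the entropy term alone comes to +13.7 kcal/mol. The class is counted over 630 steps: their median correction is +15.1 kcal/mol, and four in five of them fall between +14.2 kcal/mol and +15.9 kcal/mol; the step told here lies at the lower end of that range. The rule to carry over: electronic barrier plus 15.1 kcal/mol gives the barrier in free energy, within 0.9 kcal/mol for at least four in five counted steps. The rule's answer for this step is 43.1 kcal/mol, the calculated barrier 42.2 kcal/mol; they part by 0.9 kcal/mol: inside the margin.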